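As drawn, the reacting carbons carry these groups: `Clc1cccc(Cl)c1S(=O)(=O)N([CH2:4])Cc1ccc(cc1)Oc1ccccc1.C([CH:7]=[CH2:1])(OC)=O>>c1(Cl)c(S(=O)(=O)N(Cc2ccc(Oc3ccccc3)cc2)[CH2:4][CH2:1][CH:7]C(OC)=O)c(Cl)ccc1`. C4 is a methylene carbon on a nitrogen, and that nitrogen also bears a sulfonyl group with a dichlorinated aryl ring and a benzyl group with a phenoxy substituent. C1 is the terminal methylene of the methyl acrylate, and its neighbour C7 bears the ester group. In kind, the step is an addition of a carbon radical to an alkene with an acceptor group. C4-C1 forms, and C1-C7 drops to a single bond.

The forecaster reasoned that the new single bond and a conjugated radical on C7 should make the step clearly exothermic. It expected an early transition state with a long forming bond between C4 and C1. The forecaster judged that the sulfonyl group and its two chlorines would tie up the nitrogen lone pair. It reasoned that the weaker radical stabilisation and the weaker polar assistance should partly cancel. The forecaster argued that the large aromatic substrate would hold the acrylate by attraction and that part of this attraction would be lost at the transition state. It concluded that the barrier should be raised by this loss.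

What has to be known is how far C4 stands from C1 at the saddle. The computed structure has C4-C1 measuring 2.29 Å in the transition structure, set beside C4-C1 at 1.54 Å at the path's end. The blind guess of 2.31 Å for C4-C1 at the transition state is 0.02 Å longer than the calculated value. What of C1-C7? The computation gives C1-C7 of length 1.33 Å at the path's reactant end, then C1-C7 measuring 1.36 Å at the saddle point and C1-C7 measuring 1.48 Å at the product end.

How high does the barrier lie? Both energies and geometries were produced by OrbMol v2, a neural network potential. The measure is gas-phase electronic energy, from the two partners' complex. For this step the calculation arrives at a 4.3 kcal/mol barrier. The blind forecast of 7.5 kcal/mol for the barrier lies 3.2 kcal/mol over the calculated value. Where does the step finish? The answer is a reaction energy of -24.7 kcal/mol, from one end of the path to the other. One conformer and arrangement of the partners was followed, and a lower one is not ruled out. The potential imitates ωB97M-V/def2-TZVPD.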